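Which bonds change when this amine oxide rearranges, and how high is the barrier?

Let us start with the groups at the reacting atoms, as drawn: `C[N+:8](C)([O-:9])[CH2:7]/[CH:3]=[CH:6]/c1cc(F)cc(F)c1>>C[N:8](C)[O:9][C@H:6](c1cc(F)cc(F)c1)[CH:3]=[CH2:7]`.

The step drawn here, read from left to right, is a [2,3]-Meisenheimer rearrangement of an allylic amine oxide.

Take the left-hand side. N8 carries two methyl groups, O9 and the methylene carbon C7, and as drawn it bears a formal positive charge. O9 is bonded to N8 alone and bears a formal negative charge. C7 links N8 to the alkene carbon C3. C3 holds one hydrogen and is double-bonded to C6. C6 holds one hydrogen and the aryl group, a phenyl ring with a fluorine atom at each of its two meta positions. The double bond is drawn trans, with C7 and the aryl group on opposite sides. Read along the atoms O9, N8, C7, C3 and C6, this is an open chain with O9 at one end and C6 at the other.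

Now the changes, read across the arrow. The two ends of that chain become bonded: C6-O9 forms. C7-N8 breaks, and the methylene carbon parts from nitrogen. C3-C7 rises to a double bond, and C6-C3 drops to a single bond. The bond between nitrogen and oxygen stands on both sides of the arrow, and both methyl groups stay on nitrogen.

The product carries no formal charges as drawn. O9 now has two neighbours, N8 and C6. C6 is a new stereocentre, bearing hydrogen, the aryl group, O9 and C3. C3 and C7 form a terminal alkene, with C7 as its methylene end.

Both barriers count from the reactant at its lowest located minimum, at B3LYP-D3(BJ)/def2-SVP, with geometries and harmonic frequencies of that level, as an ideal gas at 298.15 K and 1 atm; in this class one molecule passes through the saddle point.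

From electronic to Gibbs free energy a barrier adds three changes: zero-point energy, thermal enthalpy, and entropy times minus the temperature.

A correction of -1.5 kcal/mol leads from 9.1 kcal/mol in electronic energy to 7.6 kcal/mol in free energy.

Four in five of 33 counted reactions of the class show a correction from -1.8 kcal/mol to -0.3 kcal/mol, median -0.9 kcal/mol; here it lies inside that range.

For a further reaction of the class: its electronic barrier less 0.9 kcal/mol, margin 0.9 kcal/mol: enough in at least four of five counted reactions.

Here: 9.1 kcal/mol less 0.9 kcal/mol leaves 8.2 kcal/mol, against 7.6 kcal/mol computed: 0.6 kcal/mol apart, inside the margin. With the geometries unchanged, a better level, ωB97M-V/def2-TZVP, gives this step an electronic barrier of 20.1 kcal/mol.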